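I start with what is drawn: `C[B:7](C)[C@H:2]1[CH:1]=[CH:5][CH:9]=[C:4]1Br>>C[B:7](C)[C@@H:1]1[CH:2]=[C:4](Br)[CH:9]=[CH:5]1`

The ring has five carbons. C2 is the ring carbon with no double bond. It carries a hydrogen and the boryl group, which is boron B7 with two methyl groups on it. C4 stands next to C2 on one side and carries the bromine. C1 stands next to C2 on the other side and carries only a hydrogen. Now I compare the two sides. B7 ends up on C1, so B7-C1 forms and B7-C2 breaks. That is one bond formed and one broken. The double bonds shift as well. C2-C4 rises to a double bond, and C5-C9 rises to a double bond. C1-C5 drops to a single bond, and C9-C4 drops to a single bond. The bromine stays on C4.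

The step drawn here, read from left to right, is a [1,5]-sigmatropic shift of a boryl group around a cyclopentadiene ring.

Now my questions. How high is the barrier? One saddle point can be quoted as several numbers, so which number do I mean? What happens to it when I change the kind of energy, the level or the medium? Where does the step end?

I settle the convention now: barriers are counted from the reactant at its lowest located minimum; unless something else is named they are given in electronic energy, in the gas phase, at ωB97M-V/def2-TZVP//B3LYP-D3(BJ)/def2-SVP. The calculation gives a 4.3 kcal/mol barrier in electronic energy above the reactant at its lowest located minimum at ωB97M-V/def2-TZVP//B3LYP-D3(BJ)/def2-SVP in the gas phase. That is my starting number.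

I take the kinds of energy one at a time. Adding zero-point energy brings me to a 4.1 kcal/mol barrier in electronic energy with zero-point energy above the reactant at its lowest located minimum at ωB97M-V/def2-TZVP//B3LYP-D3(BJ)/def2-SVP in the gas phase.

The enthalpy of activation is the enthalpy difference between the saddle point and the reactant, which adds zero-point, thermal and pressure-volume terms to the electronic energy difference. For this step I write down a 3.6 kcal/mol barrier in enthalpy above the reactant at its lowest located minimum at ωB97M-V/def2-TZVP//B3LYP-D3(BJ)/def2-SVP in the gas phase.

Then I go to free energy. The harmonic treatment yields a 5.0 kcal/mol barrier in free energy (harmonic, 1 atm) above the reactant at its lowest located minimum at ωB97M-V/def2-TZVP//B3LYP-D3(BJ)/def2-SVP in the gas phase. Handling the low modes after Grimme yields a 4.7 kcal/mol barrier in free energy (low modes after Grimme, 1 atm) above the reactant at its lowest located minimum at ωB97M-V/def2-TZVP//B3LYP-D3(BJ)/def2-SVP in the gas phase.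

I change the standard state next. The harmonic treatment now yields a 5.0 kcal/mol barrier in free energy (harmonic, 1 M) above the reactant at its lowest located minimum at ωB97M-V/def2-TZVP//B3LYP-D3(BJ)/def2-SVP in the gas phase. The Grimme treatment now yields a 4.7 kcal/mol barrier in free energy (low modes after Grimme, 1 M) above the reactant at its lowest located minimum at ωB97M-V/def2-TZVP//B3LYP-D3(BJ)/def2-SVP in the gas phase.

I go back to electronic energy, keep the geometries and change the level. On the geometries optimised at B3LYP-D3(BJ)/def2-SVP, the saddle point's and those of the minima on both sides, the barrier in electronic energy above the reactant at its lowest located minimum in the gas phase comes to 4.7 kcal/mol at B3LYP-D3(BJ)/def2-SVP, 2.7 kcal/mol at M06-2X/6-31G(d), 4.2 kcal/mol at ωB97X-D/def2-SVP and 4.3 kcal/mol at ωB97M-V/def2-TZVP.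

I take two of these against the level of the geometry. Set against B3LYP-D3(BJ)/def2-SVP, M06-2X/6-31G(d)//B3LYP-D3(BJ)/def2-SVP lowers the barrier, counted from the reactant at its lowest located minimum, by 2.0 kcal/mol, both in electronic energy in the gas phase. Set against B3LYP-D3(BJ)/def2-SVP, ωB97X-D/def2-SVP//B3LYP-D3(BJ)/def2-SVP moves the barrier, counted from the reactant at its lowest located minimum, by 0.5 kcal/mol, which counts as about the same, both in electronic energy in the gas phase.

The medium is my last change. Going from the gas phase to a conductor-like polarizable continuum model of acetonitrile at B3LYP-D3(BJ)/def2-SVP, in electronic energy, moves the barrier, counted from the reactant at its lowest located minimum, by 0.1 kcal/mol, which counts as about the same. In the second model of that solvent, going from the gas phase to the SMD (solvation model based on density) continuum model of acetonitrile at B3LYP-D3(BJ)/def2-SVP, in electronic energy, moves the barrier, counted from the reactant at its lowest located minimum, by 0.0 kcal/mol, which counts as about the same. I turn to the other solvent. Going from the gas phase to a conductor-like polarizable continuum model of toluene at B3LYP-D3(BJ)/def2-SVP, in electronic energy, moves the barrier, counted from the reactant at its lowest located minimum, by 0.1 kcal/mol, which counts as about the same. In its second model, going from the gas phase to the SMD (solvation model based on density) continuum model of toluene at B3LYP-D3(BJ)/def2-SVP, in electronic energy, moves the barrier, counted from the reactant at its lowest located minimum, by 0.1 kcal/mol, which counts as about the same.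

That leaves the end of the step, with the boryl group on C1.

The step has a 1.3 kcal/mol reaction energy in electronic energy between the minima at the two ends of the path at B3LYP-D3(BJ)/def2-SVP in the gas phase.

It also has a 0.9 kcal/mol reaction energy in electronic energy between the minima at the two ends of the path at ωB97M-V/def2-TZVP//B3LYP-D3(BJ)/def2-SVP in the gas phase.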